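Bonds to make and break in `CC(=O)[N:6]1[CH2:2][CH:9]=[C:5]1c1ccc(F)cc1>>CC(=O)/[N:6]=[C:5](\c1ccc(F)cc1)[CH:9]=[CH2:2]`: N6-C2 breaks, and no new pair of atoms gets bonded. The step drawn here, read from left to right, is a ring opening of N-acyl-2-azetines to N-acyl-1-azadienes. The reactant has a four-membered ring. That ring holds N6, C2, C9 and C5, with the acetyl group on N6 and the fluorophenyl group on C5. Three more bonds change their drawn order. C5-C9 drops to a single bond. N6-C5 rises to a double bond. C9-C2 rises to a double bond. The product is an open chain: the acetyl group on N6, N6 double-bonded to C5, C5 carrying the fluorophenyl group, and then C9 double-bonded to the terminal C2.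

How high is the saddle point between these two ends? And when I write down "the barrier" in these notes, which number do I mean? Does it move with the kind of energy? Does it move with the place where the count starts?

The convention for these notes: what follows is electronic energy at ωB97M-V/def2-TZVP on geometries from B3LYP-D3(BJ)/def2-SVP in the gas phase, with each barrier counted from the reactant at its lowest located minimum, wherever nothing else is named. On that footing the calculation gives a 37.5 kcal/mol barrier in electronic energy above the reactant at its lowest located minimum at ωB97M-V/def2-TZVP//B3LYP-D3(BJ)/def2-SVP in the gas phase.

Now through the kinds of energy, one at a time. Zero-point energy comes in with a 35.6 kcal/mol barrier in electronic energy with zero-point energy above the reactant at its lowest located minimum at ωB97M-V/def2-TZVP//B3LYP-D3(BJ)/def2-SVP in the gas phase. As a shift, the barrier, counted from the reactant at its lowest located minimum, falls by 1.9 kcal/mol when electronic energy with zero-point energy takes the place of electronic energy at B3LYP-D3(BJ)/def2-SVP in the gas phase. Next is enthalpy, with a 35.5 kcal/mol barrier in enthalpy above the reactant at its lowest located minimum at ωB97M-V/def2-TZVP//B3LYP-D3(BJ)/def2-SVP in the gas phase. As a shift, the barrier, counted from the reactant at its lowest located minimum, falls by 2.0 kcal/mol when enthalpy takes the place of electronic energy at B3LYP-D3(BJ)/def2-SVP in the gas phase. The harmonic free energy stands at a 37.0 kcal/mol barrier in free energy (harmonic, 1 atm) above the reactant at its lowest located minimum at ωB97M-V/def2-TZVP//B3LYP-D3(BJ)/def2-SVP in the gas phase. Its shift needs a note too: the barrier, counted from the reactant at its lowest located minimum, moves by 0.5 kcal/mol when free energy (harmonic, 1 atm) takes the place of electronic energy at B3LYP-D3(BJ)/def2-SVP in the gas phase: the two values count as about the same.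

Reminder to myself on the soft vibrations: the treatment of low modes after Grimme gives each vibration an entropy between that of a harmonic oscillator and that of a free rotor, the softer the vibration the closer to the rotor, while zero-point energy and enthalpy stay harmonic. With that treatment the saddle point stands at a 36.2 kcal/mol barrier in free energy (low modes after Grimme, 1 atm) above the reactant at its lowest located minimum at ωB97M-V/def2-TZVP//B3LYP-D3(BJ)/def2-SVP in the gas phase. Its shift reads like this: the barrier, counted from the reactant at its lowest located minimum, falls by 1.3 kcal/mol when free energy (low modes after Grimme, 1 atm) takes the place of electronic energy at B3LYP-D3(BJ)/def2-SVP in the gas phase.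

Then the standard state. The harmonic treatment now stands at a 37.0 kcal/mol barrier in free energy (harmonic, 1 M) above the reactant at its lowest located minimum at ωB97M-V/def2-TZVP//B3LYP-D3(BJ)/def2-SVP in the gas phase. The Grimme treatment stands at a 36.2 kcal/mol barrier in free energy (low modes after Grimme, 1 M) above the reactant at its lowest located minimum at ωB97M-V/def2-TZVP//B3LYP-D3(BJ)/def2-SVP in the gas phase.

From where is all this counted? Up to now, from the reactant at its lowest located minimum. The minimum at the reactant end of the path is a starting point of its own, and from it the calculation has a 37.5 kcal/mol barrier in electronic energy above the minimum at the reactant end of the path at ωB97M-V/def2-TZVP//B3LYP-D3(BJ)/def2-SVP in the gas phase.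

Where does the step end up, measured against where it began? The ring opening has a -8.1 kcal/mol reaction energy in electronic energy between the minima at the two ends of the path at ωB97M-V/def2-TZVP//B3LYP-D3(BJ)/def2-SVP in the gas phase. The step shows a -7.0 kcal/mol reaction energy in electronic energy between the minima at the two ends of the path at B3LYP-D3(BJ)/def2-SVP in the gas phase.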